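`[N-:2]=[N+:9]=[O:5].CC(C)(C)[CH:8]=[CH2:1]>>CC(C)(C)[C@H:8]1[O:5][N:9]=[N:2][CH2:1]1`

`[N-:2]=[N+:9]=[O:5].C[Si](C)(C)O[CH:8]=[CH2:1]>>C[Si](C)(C)O[C@@H:8]1[O:5][N:9]=[N:2][CH2:1]1`

Taken from left to right as drawn, each of the two reactions is a 1,3-dipolar cycloaddition of nitrous oxide to an alkene.

The single change between the two structures lies in the group on C8: the tert-butyl member has a tert-butyl group there, and the trimethylsiloxy member has a trimethylsiloxy group, attached to C8 through the group's own oxygen atom. On the left-hand side of each reaction stand two separate molecules. One is nitrous oxide, an open chain of N2, N9 and O5 with N9 in the middle, a formal negative charge on N2 and a formal positive charge on N9. The other is the alkene, with a double bond C8-C1 that ends in the methylene carbon C1. On the right-hand side stands one neutral molecule, a five-membered ring of C8, O5, N9, N2 and C1. For both members alike, O5-C8 forms and N2-C1 forms. No connection between two atoms is gone, but C8-C1 drops to a single bond, and O5-N9 drops to a single bond. The changed group sits directly on an atom whose bonds change, on both sides: on the left-hand side on the alkene carbon C8, on the right-hand side on the ring carbon C8, now bonded to O5.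

Both reaction energies are defined alike: the difference between the separate, relaxed molecules of the two sides, with the left-hand side subtracted; lower means more negative or less positive, and a lower member is named only where the two differ by more than 1.0 kcal/mol; the four numbers rest on the structures optimised in the gas phase; neither the kind of energy nor the level changes: each number is an electronic reaction energy at B3LYP-D3(BJ)/def2-SVP.

The reaction energies in the gas phase are -10.6 kcal/mol (the tert-butyl member) and -12.5 kcal/mol (the trimethylsiloxy member); the trimethylsiloxy member's reaction energy is the lower of the two, by 1.9 kcal/mol.

The tert-butyl member has a reaction energy of -13.4 kcal/mol in a conductor-like polarizable continuum model of acetonitrile, the trimethylsiloxy member one of -13.7 kcal/mol: a difference of 0.3 kcal/mol, too close to call.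

The trimethylsiloxy member's reaction energy less the tert-butyl member's equals the energy of an exchange on paper, in which the trimethylsiloxy member's reaction runs forwards and the tert-butyl member's backwards.

The tert-butyl member's reaction energy shifts by -2.8 kcal/mol between the gas phase and the conductor-like model of acetonitrile; the trimethylsiloxy member's shifts by -1.2 kcal/mol: the difference goes from -1.9 kcal/mol to -0.3 kcal/mol, a change of 1.6 kcal/mol.

From 211 reactions of this class 242 pairs were formed and counted: 0.6 kcal/mol is the median size of a difference's change, 1.8 kcal/mol that of a reaction energy's shift; in eight pairs out of ten the change is 1.3 kcal/mol or less; ranking is possible in the gas phase for 177 pairs: in the conductor-like model of acetonitrile the ranking comes out the same in 161, opposite in 1, too close to call in 15; this pair is one of the pairs counted for the class.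

For one more pair from the class, estimate the difference in the conductor-like model of acetonitrile by the one in the gas phase; eight times out of ten the two lie within 1.3 kcal/mol; the lower member stays the lower in 161 of 177 pairs that can be ranked; a difference changes by 0.6 kcal/mol in the median, a reaction energy on its own shifts by 1.8 kcal/mol: at least twice as much; the counts compare one setting with the other and give no verdict on the continuum model.

The rule, applied to this pair, misses by 1.6 kcal/mol, outside the 1.3 kcal/mol allowed; the ranking that can be given in the gas phase, with the trimethylsiloxy member lower, is too close to call in the conductor-like model of acetonitrile.

How often such an estimate holds was counted on some computed cases of the class; for further cases it may hold less often.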